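Reading the groups off the drawing. The ketene `CS[CH:2]=[C:7]=O` has a methylthio group and one hydrogen on C2, with sulfur bonded directly to that carbon; its neighbour C7 carries the ketene oxygen. The partner `C1CO[CH:4]=[CH:3]C1` is a cyclic enol ether: the ring oxygen is bonded to C4, a ring methylene to C3, and each of these two alkene carbons has one hydrogen. The product as drawn is `CS[C@@H:2]1[C:7](=O)[C@H:3]2CCCO[C@@H:4]12`. As drawn, from left to right, this step is a [2+2] cycloaddition of a ketene with an alkene to a cyclobutanone.

Two molecules on the left, one on the right. The product is a bicyclic ketone with a four-membered ring and a six-membered ring containing one oxygen, and the two rings share one edge. Two bonds form. C2-C4 joins the sulfur-bearing carbon to the oxygen-bearing carbon, and the sulfur and ring oxygen now stand on adjacent ring carbons. C7-C3 joins the ketene's central carbon to the carbon bearing the ring methylene. C2-C7 drops to a single bond, and C3-C4 drops to a single bond and is the shared edge. No atom pair comes apart. In the product, C7 is the ketone carbon, bonded to C2 and C3, while C2, C3 and C4 are each drawn with a defined configuration.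

The two levels differ in how the energy is computed, not in the structures: the geometries are those of B3LYP-D3(BJ)/def2-SVP; each reaction energy is taken between the separate, relaxed molecules of the two sides; all energies are electronic energies in the gas phase. This step's reaction energy reads -21.5 kcal/mol at M06-2X/def2-TZVP and -24.5 kcal/mol at ωB97M-V/def2-TZVP: a shift of -3.0 kcal/mol. In this class, with 85 steps counted, shifts run from -3.6 kcal/mol to -2.5 kcal/mol in eight cases of ten, with a median of -2.9 kcal/mol; this step is among those counted and lies inside that span. Given a further step of the class, its reaction energy at M06-2X/def2-TZVP less 2.9 kcal/mol stands for the one at ωB97M-V/def2-TZVP, usually to within 0.7 kcal/mol, that span's farthest reach from its median; that margin is on the change of level alone. Worked on this step, -21.5 kcal/mol less 2.9 kcal/mol makes -24.4 kcal/mol; the value computed at ωB97M-V/def2-TZVP is -24.5 kcal/mol; the difference, 0.1 kcal/mol, is inside the margin.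

How often such an estimate holds was counted on some computed cases of the class; for further cases it may hold less often.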